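`O=C1CC[N+:4](=[CH2:9])[N-:7]1.Fc1ccc([C:2]#[CH:6])cc1>>O=C1CC[N:4]2[CH2:9][C:2](c3ccc(F)cc3)=[CH:6][N:7]12`

`O=C1CC[N+:4](=[CH2:9])[N-:7]1.CC(C)(C)[C:2]#[CH:6]>>CC(C)(C)[C:2]1=[CH:6][N:7]2C(=O)CC[N:4]2[CH2:9]1`

The two reactions drawn here belong to one class: read from left to right, each is a 1,3-dipolar cycloaddition of an azomethine imine to an alkyne.

Same in both reactions: the azomethine imine, a five-membered ring made of a carbonyl group, two methylene groups and the neighbouring nitrogens N4 and N7. N7 is bonded to the carbonyl carbon and carries the formal negative charge. N4 carries the formal positive charge and a double bond to C9, a methylene end outside the ring. Also the same: the partner is a terminal alkyne, with a hydrogen on C6 and the varied group on C2.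

Two bonds form in each reaction: C9-C2 and N7-C6. No bond is drawn as breaking. C9-N4 drops to a single bond, and the triple bond C2-C6 is drawn as a double bond in the product.

The one group that changes sits directly on C2, an atom of the new bond C9-C2. In the 4-fluorophenyl member it is a benzene ring, bonded to C2 through the ring carbon opposite the fluorine. In the tert-butyl member it is a carbon bearing three methyl groups.

Each product is neutral. N4, C9, C2, C6 and N7 make a new five-membered ring, fused to the old ring through the two nitrogens, with the varied group still on C2 and the hydrogen on C6.

Two barriers that lie 1.0 kcal/mol or less apart count as too close to call; either member's barrier starts from the separated molecules; each structure is optimised at B3LYP-D3(BJ)/def2-SVP, and the harmonic frequencies are computed on it at the same level; the numbers compared are barriers at B3LYP-D3(BJ)/def2-SVP in the gas phase; the free energies are for 298.15 K, each molecule taken as an ideal gas at 1 atm; from two separated molecules a barrier in free energy also counts the free motion that is lost when the two move as one at the saddle point, which the electronic energy leaves out.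

The 4-fluorophenyl member's barrier stands at 7.2 kcal/mol and the tert-butyl member's at 7.2 kcal/mol in electronic energy; to the tenth there is no gap: too close to call.

In free energy the calculation gives 19.5 kcal/mol for the 4-fluorophenyl member and 21.2 kcal/mol for the tert-butyl member; between the two lies a gap of 1.7 kcal/mol, the 4-fluorophenyl member being the lower.

The 4-fluorophenyl member's barrier moves by +12.3 kcal/mol from electronic energy to free energy, the tert-butyl member's by +14.0 kcal/mol: the gap (the tert-butyl member's barrier less the 4-fluorophenyl member's) goes from 0.0 kcal/mol to +1.7 kcal/mol and so moves by 1.7 kcal/mol.

With 147 pairs of 168 reactions of this class counted, a barrier's move has a median size of 13.7 kcal/mol, a gap's move one of 0.6 kcal/mol, and eight of ten gaps move by no more than 1.0 kcal/mol; taken over the 103 pairs whose gap is called in electronic energy: the same order in free energy in 92, the other order in none, too close to call in 11; this pair is among those counted.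

When a further pair of the class is taken up, the gap in free energy is usually found within 1.0 kcal/mol of the gap in electronic energy; the barriers themselves move at least twice as far: 13.7 kcal/mol in the median against 0.6 kcal/mol; none of these numbers says how accurate the harmonic treatment is.

For this pair the gap's move is 1.7 kcal/mol: beyond the 1.0 kcal/mol that covers eight cases of ten; and an order that cannot be called in electronic energy is called in free energy: the lower barrier is the 4-fluorophenyl member's.

How often such an estimate holds was counted on some computed cases of the class; for further cases it may hold less often.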